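Bonds to be made and bonds to be broken, by atom label, start from the drawing: `COC(=O)[c:8]1c(=O)o[cH:4][cH:1][cH:2]1.C[CH:7]=[CH2:5]>>COC(=O)[C@@:8]12C(=O)O[C@@H:4]([CH:1]=[CH:2]1)[C@H:7](C)[CH2:5]2`. Two bonds form, C8-C5 and C4-C7. No bond breaks outright. C8-C2 drops to a single bond, C1-C4 drops to a single bond, C5-C7 drops to a single bond, and C2-C1 rises to a double bond. The ester group stands on C8, the methyl group stands on C7, and C4 carries the ring oxygen. As drawn, from left to right, this step is a Diels-Alder reaction of a 2-pyrone with an alkene.

How high is the barrier to making C8-C5 and C4-C7, and what energy separates the two ends of the step? The saddle point and the minima on both sides were optimised at B3LYP-D3(BJ)/def2-SVP. The setting, unless another is named: electronic energy, B3LYP-D3(BJ)/def2-SVP, the gas phase; a barrier is measured from the separated molecules. Reaching the saddle point takes a barrier in electronic energy above the separated molecules at B3LYP-D3(BJ)/def2-SVP in the gas phase that comes to 15.8 kcal/mol. Between the two ends of the step stands a reaction energy in electronic energy between the separate, relaxed molecules of the two sides at B3LYP-D3(BJ)/def2-SVP in the gas phase that comes to -26.5 kcal/mol.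

What number does a different basis set give on these same structures? Every further level here is a single point on the optimised saddle point and minima. The first to ask is B3LYP-D3(BJ)/6-31G(d). The saddle point now stands at a barrier in electronic energy above the separated molecules at B3LYP-D3(BJ)/6-31G(d)//B3LYP-D3(BJ)/def2-SVP in the gas phase that comes to 15.7 kcal/mol. The two ends of the step are separated by a reaction energy in electronic energy between the separate, relaxed molecules of the two sides at B3LYP-D3(BJ)/6-31G(d)//B3LYP-D3(BJ)/def2-SVP in the gas phase that comes to -26.2 kcal/mol. In electronic energy in the gas phase, the change from B3LYP-D3(BJ)/def2-SVP to B3LYP-D3(BJ)/6-31G(d)//B3LYP-D3(BJ)/def2-SVP moves the barrier, counted from the separated molecules, by 0.1 kcal/mol, which counts as about the same.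

And with the triple-zeta basis set, B3LYP-D3(BJ)/def2-TZVP? The calculation arrives at a barrier in electronic energy above the separated molecules at B3LYP-D3(BJ)/def2-TZVP//B3LYP-D3(BJ)/def2-SVP in the gas phase that comes to 19.9 kcal/mol. For the step as a whole it has a reaction energy in electronic energy between the separate, relaxed molecules of the two sides at B3LYP-D3(BJ)/def2-TZVP//B3LYP-D3(BJ)/def2-SVP in the gas phase that comes to -19.8 kcal/mol. In electronic energy in the gas phase, the change from B3LYP-D3(BJ)/def2-SVP to B3LYP-D3(BJ)/def2-TZVP//B3LYP-D3(BJ)/def2-SVP raises the barrier, counted from the separated molecules, by 4.1 kcal/mol.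

What happens when the basis set of the optimisation is kept and the functional is exchanged? Take PBE0-D3(BJ)/def2-SVP next. Here the saddle point calls for a barrier in electronic energy above the separated molecules at PBE0-D3(BJ)/def2-SVP//B3LYP-D3(BJ)/def2-SVP in the gas phase that comes to 13.1 kcal/mol. The two ends of the step stand apart by a reaction energy in electronic energy between the separate, relaxed molecules of the two sides at PBE0-D3(BJ)/def2-SVP//B3LYP-D3(BJ)/def2-SVP in the gas phase that comes to -36.6 kcal/mol. In electronic energy in the gas phase, the change from B3LYP-D3(BJ)/def2-SVP to PBE0-D3(BJ)/def2-SVP//B3LYP-D3(BJ)/def2-SVP lowers the barrier, counted from the separated molecules, by 2.7 kcal/mol.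

What does one more functional on the same basis set, ωB97X-D/def2-SVP, give for the saddle point and the two ends? The saddle point comes with a barrier in electronic energy above the separated molecules at ωB97X-D/def2-SVP//B3LYP-D3(BJ)/def2-SVP in the gas phase that comes to 18.7 kcal/mol. The step as a whole comes with a reaction energy in electronic energy between the separate, relaxed molecules of the two sides at ωB97X-D/def2-SVP//B3LYP-D3(BJ)/def2-SVP in the gas phase that comes to -34.7 kcal/mol. In electronic energy in the gas phase, the change from B3LYP-D3(BJ)/def2-SVP to ωB97X-D/def2-SVP//B3LYP-D3(BJ)/def2-SVP raises the barrier, counted from the separated molecules, by 2.9 kcal/mol. Outside that comparison, ωB97M-V/def2-TZVP, which benchmarks usually find more accurate, gives this step a barrier of 20.0 kcal/mol and a reaction energy of -32.0 kcal/mol on the same geometries.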